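Consider the reactant end of the path, before any bond has started to change. The step as drawn is `O=[C:1]1[CH:4]=[C:6](c2ccccn2)[C@@H:9]1Cl>>O=[C:1]=[CH:4]/[C:6](c1ccccn1)=[CH:9]\Cl`. As drawn, from left to right, this step is an electrocyclic ring opening of a cyclobutenone to a vinylketene.

The reactant, `O=[C:1]1[CH:4]=[C:6](c2ccccn2)[C@@H:9]1Cl`, holds a four-membered ring of carbon atoms, and a pyridine ring is attached to it as a substituent. The carbon ring runs C1, C4, C6, C9 and back to C1. C1 is the carbonyl carbon: it is doubly bonded to the oxygen and carries no hydrogen. C4 carries one hydrogen and is doubly bonded to C6. C6 carries no hydrogen and bears the pyridine ring, attached through the pyridine carbon next to the pyridine nitrogen. C9 is the saturated member of the ring: it bears a chlorine and a hydrogen, and it is a stereocentre as drawn.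

The groups at the reacting atoms are therefore these: the oxygen on C1, hydrogen alone on C4, the pyridine ring on C6, and the chlorine with a hydrogen on C9. The carbonyl carbon and the chlorine-bearing carbon are direct neighbours in the reactant, joined by C1-C9. The pyridine-bearing C6 is bonded to C9 on one side and to C4 on the other.

The product, `O=[C:1]=[CH:4]/[C:6](=[CH:9]\Cl)c1ccccn1`, has the same carbons as an open chain in the order C1, C4, C6, C9, with the oxygen at one end and the chlorine at the other. The pyridine ring is the only ring left in it. C1 is now doubly bonded both to the oxygen and to C4, which makes up the ketene unit. C6 still bears the pyridine ring and is doubly bonded to C9. C9 bears its chlorine and its hydrogen, and as a doubly bonded carbon it is no longer a stereocentre.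

Read from the two drawings, C1-C9 breaks. C1-C4 rises to a double bond, C6-C9 rises to a double bond, and C4-C6 drops to a single bond, all in the same step. The carbon-chlorine bond and the pyridine ring are drawn alike on both sides.

At B3LYP-D3(BJ)/def2-SVP in the gas phase: electronic energies, counted from the minimum at the reactant end of the path; a bond's progress is the share made of its change in Wiberg bond order between the path's two ends. 31.7 kcal/mol up to the saddle point, -4.3 kcal/mol from end to end of the path. The saddle point in numbers: C1-C9 2.13 Å (bond order 0.40). There the breaking bond has come 59% of its way; in its class, 632 steps computed alike, the median is 59% and eight of ten lie between 56% and 63%: this step lies inside that span. Halved at the median of their reaction energies, -1.5 kcal/mol, these steps show a median of 58% at the saddle points of the half with the lower reaction energies and of 60% in the other half: in this class the bonds have come less far at the saddle points of the steps with the lower reaction energies; this step is of the half with the lower reaction energies. Three classes computed alike, in the order of their median reaction energies, each with that median and with the median of how far the bonds have come at its saddle points: a 1,3-dipolar cycloaddition of an azomethine imine to an alkyne, 57 steps: -58.7 kcal/mol, 24%; a hetero-Diels-Alder reaction of a heterodiene with an alkene, 165 steps: -29.0 kcal/mol, 35%; this step's class, 632 steps: -1.5 kcal/mol, 59%. In this step's class the bonds have come within 4 points of the class's median in eight of ten or more of the steps: so much to allow for on a next step of the class; less far the lower that next step's reaction energy.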